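In the sulfine `[CH2:3]=[S+:7][O-:9]`, C3 is a methylene end carrying two hydrogens, S7 bears a formal positive charge, and O9 bears a formal negative charge. C3 and O9 are the two ends of this unit, with S7 between them. In the alkene `C[C:6](C)=[CH:5]c1ncco1`, C6 carries two methyl groups and no hydrogen. C5 carries one hydrogen and a five-membered ring with one nitrogen and one oxygen, attached through the ring carbon that lies between those two heteroatoms. The reaction as drawn is `[CH2:3]=[S+:7][O-:9].C[C:6](C)=[CH:5]c1ncco1>>C[C:6]1(C)[CH2:3][S:7][O:9][C@@H:5]1c1ncco1`. As drawn, from left to right, this step is a 1,3-dipolar cycloaddition of a sulfine (a thiocarbonyl oxide) to an alkene.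

The product shows which end goes where: C3 is bonded to C6, and O9 to C5. Two bonds form, C3-C6 and O9-C5. C3-S7 drops to a single bond, and C6-C5 drops to a single bond. The drawn product holds a five-membered ring of C3, S7, O9, C5 and C6, with the two methyl groups on C6 and the heteroatom ring on C5.

At the saddle point the reacting atoms form a ring of five atoms, and the shape is exo. The saddle point and the minima on both sides were optimised at B3LYP-D3(BJ)/def2-SVP in the gas phase. Every other level named here is a single point on those geometries. How high is the barrier of this step, and how far does that number differ from level to level?

Barriers are counted from the separated molecules; unless something else is named they are given in electronic energy, in the gas phase, at B3LYP-D3(BJ)/def2-SVP. The calculation assigns the step a barrier of 8.5 kcal/mol in electronic energy above the separated molecules at B3LYP-D3(BJ)/def2-SVP in the gas phase. The first single point brings a barrier of 9.1 kcal/mol in electronic energy above the separated molecules at B3LYP-D3(BJ)/6-31G(d)//B3LYP-D3(BJ)/def2-SVP in the gas phase. The next one yields a barrier of 16.2 kcal/mol in electronic energy above the separated molecules at B3LYP-D3(BJ)/def2-TZVP//B3LYP-D3(BJ)/def2-SVP in the gas phase. With another functional, the remaining single point gives a barrier of 13.1 kcal/mol in electronic energy above the separated molecules at M06-2X/6-31G(d)//B3LYP-D3(BJ)/def2-SVP in the gas phase.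

What about the whole step, from the two reactants to the ring product? The same set of geometries serves for this question, and the levels come in the same order. The step has a -38.1 kcal/mol reaction energy in electronic energy between the separate, relaxed molecules of the two sides at B3LYP-D3(BJ)/def2-SVP in the gas phase. Next comes a -37.1 kcal/mol reaction energy in electronic energy between the separate, relaxed molecules of the two sides at B3LYP-D3(BJ)/6-31G(d)//B3LYP-D3(BJ)/def2-SVP in the gas phase. The third entry is a -20.0 kcal/mol reaction energy in electronic energy between the separate, relaxed molecules of the two sides at B3LYP-D3(BJ)/def2-TZVP//B3LYP-D3(BJ)/def2-SVP in the gas phase. The fourth is a -47.9 kcal/mol reaction energy in electronic energy between the separate, relaxed molecules of the two sides at M06-2X/6-31G(d)//B3LYP-D3(BJ)/def2-SVP in the gas phase.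

This leaves the question of how far each single point lies from the geometry's own level for the barrier of this one saddle point. Set against B3LYP-D3(BJ)/def2-SVP, B3LYP-D3(BJ)/6-31G(d)//B3LYP-D3(BJ)/def2-SVP moves the barrier, counted from the separated molecules, by 0.6 kcal/mol, which counts as about the same, both in electronic energy in the gas phase. Set against B3LYP-D3(BJ)/def2-SVP, B3LYP-D3(BJ)/def2-TZVP//B3LYP-D3(BJ)/def2-SVP raises the barrier, counted from the separated molecules, by 7.7 kcal/mol, both in electronic energy in the gas phase. Set against B3LYP-D3(BJ)/def2-SVP, M06-2X/6-31G(d)//B3LYP-D3(BJ)/def2-SVP raises the barrier, counted from the separated molecules, by 4.6 kcal/mol, both in electronic energy in the gas phase.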